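The bonds to be made and broken are named by their atom labels in the step `C[CH:6](C)[CH:2](C[C:7](O)=[O:5])[NH2:1]>>[H]/[N:1]=[CH:2]/C[C:7](O)([OH:5])[CH:6](C)C`. In this step, as in every member of its class, a carbon-carbon bond forms, a hydrogen-oxygen bond forms, a carbon-carbon bond breaks, a hydrogen-nitrogen bond breaks, a carbon-nitrogen single bond becomes a double bond and a carbon-oxygen double bond becomes a single bond; the members are steps that start from one molecule, all from a public data set and recomputed here. The sorting looks at the changing bonds and at which of them share an atom, at nothing beyond in the molecule; the members hold up to 10 non-hydrogen atoms. The reactant is a beta-amino acid in which a methylene carbon joins the carboxyl carbon C7 to C2. C2 bears the amino nitrogen N1, one hydrogen and C6. C6 is the methine carbon of an isopropyl group, with two methyl groups and one hydrogen. C7 bears a hydroxyl group and the carbonyl oxygen O5, and H1 is one of the two hydrogens on N1. C6-C2 breaks and C7-C6 forms, which takes the isopropyl group from C2 to C7. N1-H1 breaks and O5-H1 forms, which takes H1 from the nitrogen to the carbonyl oxygen. C2-N1 rises to a double bond and C7-O5 drops to a single bond. At the saddle point the reacting atoms C6, C2, N1, H1, O5 and C7 form a ring of six atoms. The product is an imine and a geminal diol in one chain: N1 now bears one hydrogen, C2 bears one hydrogen and the methylene carbon, and C7 bears two hydroxyl groups, the isopropyl group and the methylene carbon. Both barriers are electronic energies in the gas phase, counted from the minimum at the reactant end of the path, on geometries from B3LYP-D3(BJ)/def2-SVP. This step's barrier reads 83.0 kcal/mol at M06-2X/def2-TZVP and 82.8 kcal/mol at ωB97M-V/def2-TZVP, a move by -0.2 kcal/mol. Among the 60 steps of its class computed alike the median move is +0.2 kcal/mol; between -0.9 kcal/mol and +2.9 kcal/mol lie eight of ten: this step lies inside that span. A small median move, +0.2 kcal/mol: the allowance is what to mind; for a next step computed alike expect the barrier at ωB97M-V/def2-TZVP within 2.7 kcal/mol of its barrier at M06-2X/def2-TZVP plus the class's median: eight of ten or more of the counted steps lay inside. This step's own barriers, 83.0 kcal/mol at M06-2X/def2-TZVP and 82.8 kcal/mol at ωB97M-V/def2-TZVP, differ by 0.2 kcal/mol; once the median is added the distance is 0.4 kcal/mol (the sum: 83.2 kcal/mol): within the allowance; here the barrier at M06-2X/def2-TZVP taken as it is lies nearer than the sum. This step belongs to the 60 steps counted.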